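`F[C:1]([CH:9]=[C:7]=[O:5])=[O:2].C[C:8](C(F)(F)F)=[O:6]`

Let me read the drawing. C1 carries a fluorine and the acyl oxygen O2. C9 joins C1 to C7. C7 is the ketene carbon, with O5 on it. In the other molecule, C8 carries a methyl group and a trifluoromethyl group, and O6 is its carbonyl oxygen. I write the step down: `F[C:1]([CH:9]=[C:7]=[O:5])=[O:2].C[C:8](C(F)(F)F)=[O:6]>>C[C@:8]1(C(F)(F)F)[O:2][C:1](F)=[CH:9][C:7](=[O:5])[O:6]1`. The step drawn here, read from left to right, is a [4+2] cycloaddition of an alpha-oxoketene with a carbonyl compound to a 1,3-dioxin-4-one.

Now the bonds. Two form: O2-C8 and C7-O6. C1-C9 rises to a double bond. C9-C7 drops to a single bond. O2-C1 drops to a single bond, and so does C8-O6. O2, C1, C9 and C7 are a chain of four atoms. C8 and O6 are a pair. Chain and pair close the ring. The drawn product has a six-membered ring with two oxygens in it. O5 stays outside the ring, on C7. The fluorine stays on C1. The methyl and trifluoromethyl groups stay on C8.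

What should happen? The forecaster reasoned that C7 was strongly electrophilic. It thought O6 was the obvious nucleophile. O6 should reach C7 first, and charge should then spread onto the acyl fragment as far as O2. Only then would O2 swing toward C8. The forecaster pictured a path in two stages, with C7-O6 changing before O2-C8. It judged the transition state central. The barrier should come from a very reactive ketene meeting a poor donor, and the forecaster guessed a figure for it.

I follow the path now. The level is B3LYP-D3(BJ)/def2-SVP in the gas phase and the energies are given in electronic energy, unless something else is named; a barrier is counted from the complex of the two partners. Bond orders are Wiberg bond orders in the IAO basis. I look at O2-C8 and C7-O6. At 2% of the stretch of the path in which the bonds change the electronic energy at B3LYP-D3(BJ)/def2-SVP in the gas phase is 3.3 kcal/mol above the complex of the two partners, with O2-C8 at 2.39 Å (bond order 0.05), C7-O6 at 2.38 Å (0.07).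

Where does the transition state lie? The transition state comes at 56% of the stretch of the path in which the bonds change. How high does it stand? The calculation finds a barrier in electronic energy above the complex of the two partners at ωB97M-V/def2-TZVP//B3LYP-D3(BJ)/def2-SVP in the gas phase that comes to 12.5 kcal/mol. Beside it stands a barrier in electronic energy above the complex of the two partners at B3LYP-D3(BJ)/def2-SVP in the gas phase that comes to 8.8 kcal/mol. The blind forecast of 20.0 kcal/mol for the barrier in electronic energy above the complex of the two partners at B3LYP-D3(BJ)/def2-SVP in the gas phase lies 11.2 kcal/mol over the calculated value. Now the position of the saddle point: the blind forecast that the transition state would be central does not hold: the two forming bonds have made 36% of their change in bond order at the transition state, on average: by that measure (under 40% early, over 60% late) it is early; where it lies on the way, in per cent of the stretch, is another measure.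

Do O2-C8 and C7-O6 change together or one after the other? O2-C8 is half changed at 69% of the stretch of the path in which the bonds change, and C7-O6 is half changed at 64% of that stretch. The blind forecast that C7-O6 would change before O2-C8 along the path stays open: the calculation does not settle it. How many stages does the path have? The forecast that the path would run in two stages does not hold: the path runs in one stage.

Then I return to O2-C8 and C7-O6. At 97% of the stretch of the path in which the bonds change the electronic energy at B3LYP-D3(BJ)/def2-SVP in the gas phase is 6.3 kcal/mol below the complex of the two partners, with O2-C8 at 1.51 Å (bond order 0.82), C7-O6 at 1.45 Å (0.87). The point at 97% of that stretch is not the path's end: its energy stands 3.9 kcal/mol above the minimum at the product end of the path. The calculation gives a reaction energy in electronic energy between the minima at the two ends of the path at B3LYP-D3(BJ)/def2-SVP in the gas phase that comes to -10.2 kcal/mol.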